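Student: What happens to this ring closure when the cyano group on the aryl ring is exchanged for a methoxy group?

Tutor: The bonds to make in `C[C:6]#[N+:4][N-:9]c1ccc(C#N)cc1.FC(F)(F)[N:2]=[CH2:1]>>C[C:6]1=[N:4][N:9](c2ccc(C#N)cc2)[CH2:1][N:2]1C(F)(F)F` are two: C6-N2 and N9-C1. Nothing breaks outright. N2-C1 drops to a single bond, and C6-N4 goes from triple to double as drawn. Now look at what differs between the two reactions. The partner `C=NC(F)(F)F` stays the same, and `C[C:6]#[N+:4][N-:9]c1ccc(C#N)cc1` is replaced by `C[C:6]#[N+:4][N-:9]c1ccc(OC)cc1`. The aryl ring hangs on N9. The group stands on the ring carbon opposite the one bonded to N9. It sits on no atom that gains a bond and next to none.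

That leaves three open questions. Does an exchange at that position reach the barrier at all? In which direction? Do the two new bonds respond alike?

Take the energy question to begin with. First the convention: unless the sentence names something else, read every energy as electronic energy at ωB97M-V/def2-TZVP on geometries from B3LYP-D3(BJ)/def2-SVP in the gas phase and every barrier as measured from the separated molecules. From the cyano member to the methoxy member the barrier in electronic energy above the separated molecules at ωB97M-V/def2-TZVP//B3LYP-D3(BJ)/def2-SVP in the gas phase goes down by 1.7 kcal/mol, from -2.4 kcal/mol to -4.1 kcal/mol.

Now compare the two transition states, one bond at a time. For the charges that come next, the charges are IAO charges and the bond orders are of Wiberg's kind, in the IAO basis, at B3LYP-D3(BJ)/def2-SVP. The group is attached through the ring to N9, and the bond to ask about now is N9-C1. Here, and for the atoms at the other reacting positions, the two members are about the same in the N9-C1 distance, the charge on N9, the charge on N2 and the charge on C1, all at the transition state.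

Then comes the other new bond, at C6. This carbon is joined to N9 through N4. How does C6-N2 stand beside N9-C1 in each member? In the cyano case, C6-N2 at the transition state of the cyano member, 2.27 Å, is longer than N9-C1, 2.20 Å. In the methoxy case, C6-N2 at the transition state of the methoxy member, 2.30 Å, is longer than N9-C1, 2.19 Å.

What about the charge at C6 itself? The charge on C6 at the transition state of the methoxy member, 0.14 e, is more negative than that at the transition state of the cyano member, 0.17 e.

How far along the path do the two saddle points lie? The transition state is early in both members.

And where does the step end? Each path closes a five-membered ring, `CC1=NN(c2ccc(C#N)cc2)CN1C(F)(F)F` in one case and `COc1ccc(N2CN(C(F)(F)F)C(C)=N2)cc1` in the other. The reaction energy in electronic energy between the separate, relaxed molecules of the two sides at ωB97M-V/def2-TZVP//B3LYP-D3(BJ)/def2-SVP in the gas phase for the cyano member, -65.2 kcal/mol, and that for the methoxy member, -65.8 kcal/mol, are about the same.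

The two barriers can also be set side by side in a second way: the barrier in electronic energy above the separated molecules at B3LYP-D3(BJ)/def2-SVP in the gas phase for the methoxy member, -6.6 kcal/mol, is lower than that for the cyano member, -5.3 kcal/mol.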